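Question: in the step `C[C:2](=[CH2:9])[C:1](F)=[CH2:6].C1CC1[CH:5]=[O:3]>>C[C:2]1=[C:1](F)[CH2:6][C@H:5](C2CC2)[O:3][CH2:9]1`, which bonds change between which atoms, and what barrier and what margin belong to it? The bonds change in a ring of six reacting atoms at the saddle point, C1, C2, C9, O3, C5 and C6, with an endo shape and cyclopropyl as the reference group. The step drawn here, read from left to right, is a hetero-Diels-Alder reaction of a diene with a heterodienophile. The diene `[CH2:9]=[C:2](C)[C:1](=[CH2:6])F` is a chain of four carbons, with double bonds C6-C1 and C2-C9 joined by the single bond C1-C2. C1 bears a fluorine atom, C2 bears a methyl group, and C6 and C9 are methylene ends. The heterodienophile `[O:3]=[CH:5]C1CC1` is cyclopropanecarbaldehyde: C5-O3 is the double bond of its aldehyde group, and C5 bears one hydrogen and the cyclopropyl group. Two bonds form: C6-C5 joins one methylene end to the aldehyde carbon, and C9-O3 joins the other methylene end to the oxygen. C5-O3 drops to a single bond. C6-C1 and C2-C9 each drop to a single bond, and C1-C2 rises to a double bond. The product `C[C:2]1=[C:1](F)[CH2:6][C@H:5](C2CC2)[O:3][CH2:9]1` holds a new ring closed through O3, and its double bond carries the fluorine atom on C1 and the methyl group on C2. C5 is now a stereocentre bearing hydrogen, the cyclopropyl group, O3 and C6. B3LYP-D3(BJ)/def2-SVP for energies, geometries and harmonic frequencies alike, ideal gases at 298.15 K and 1 atm each; in this class two molecules meet at the saddle point, and barriers count from the separated molecules. A free energy of activation holds more than the electronic barrier: the changes in zero-point energy and thermal enthalpy, and the entropy change times minus the temperature. For this step the calculation gives 22.9 kcal/mol in electronic energy and 36.9 kcal/mol in free energy: its correction is +14.0 kcal/mol. By itself the entropy term is +13.4 kcal/mol: two molecules that moved freely are one unit at the saddle point, and that motion is now vibration. Over 630 counted steps of the class: a median correction of +15.1 kcal/mol, +14.2 kcal/mol to +15.9 kcal/mol for four in five; this step's correction lies under that range. For a further step of the class: its electronic barrier plus 15.1 kcal/mol, margin 0.9 kcal/mol: enough in at least four of five counted steps. Tried on this step: 22.9 kcal/mol and 15.1 kcal/mol add up to 38.0 kcal/mol; the calculation gives 36.9 kcal/mol: 1.1 kcal/mol off, outside the margin.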